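The question is what the barrier of this step comes to, and how its number depends on the way it is counted. Six reacting atoms make up the ring in which the bonds change, in the exo transition state of `Cl[C:1]1=[CH:3]C[CH:5]=[CH:6]1.C[Si](C)(C)C[CH:2]=[O:8]>>C[Si](C)(C)C[C@@H:2]1[C@@H:5]2C[C@@H:3]([C:1](Cl)=[CH:6]2)[O:8]1`. They are C5, C6, C1 and C3 of the five-membered carbon ring, which carries the chlorine on C1, and C2 and O8 of the aldehyde, whose C2 carries the trimethylsilylmethyl group. The step drawn here, read from left to right, is a hetero-Diels-Alder reaction of a diene with a heterodienophile. C5-C2 and C3-O8 are the new bonds, so two bonds form. C2-O8 drops to a single bond, C5-C6 drops to a single bond, C1-C3 drops to a single bond, and C6-C1 rises to a double bond.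

How high does the saddle point of these changes stand above the separated molecules? How far does that number move with the kind of energy, with the level and with the medium?

What follows is electronic energy at ωB97M-V/def2-TZVP on geometries from B3LYP-D3(BJ)/def2-SVP in the gas phase, with each barrier counted from the separated molecules, wherever nothing else is named. For this step the calculation gives a barrier that comes to 25.4 kcal/mol above the separated molecules, in electronic energy at ωB97M-V/def2-TZVP//B3LYP-D3(BJ)/def2-SVP in the gas phase. The ladder of kinds starts from there, and its next rung is a barrier that comes to 27.5 kcal/mol above the separated molecules, in electronic energy with zero-point energy at ωB97M-V/def2-TZVP//B3LYP-D3(BJ)/def2-SVP in the gas phase. The rung after that is a barrier that comes to 26.6 kcal/mol above the separated molecules, in enthalpy at ωB97M-V/def2-TZVP//B3LYP-D3(BJ)/def2-SVP in the gas phase. The free energy of activation is the free energy of the transition state minus that of the separated reactants, each in the chosen standard state. Its first form here is a barrier that comes to 40.9 kcal/mol above the separated molecules, in free energy (harmonic, 1 atm) at ωB97M-V/def2-TZVP//B3LYP-D3(BJ)/def2-SVP in the gas phase. The treatment of the low modes then enters, with a barrier that comes to 41.7 kcal/mol above the separated molecules, in free energy (low modes after Grimme, 1 atm) at ωB97M-V/def2-TZVP//B3LYP-D3(BJ)/def2-SVP in the gas phase. Moving the standard state brings a barrier that comes to 39.0 kcal/mol above the separated molecules, in free energy (harmonic, 1 M) at ωB97M-V/def2-TZVP//B3LYP-D3(BJ)/def2-SVP in the gas phase. The two choices made at once leave a barrier that comes to 39.8 kcal/mol above the separated molecules, in free energy (low modes after Grimme, 1 M) at ωB97M-V/def2-TZVP//B3LYP-D3(BJ)/def2-SVP in the gas phase.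

Now the same geometries go to other levels. The barrier in electronic energy above the separated molecules in the gas phase, always with the saddle point and the minima on both sides as optimised at B3LYP-D3(BJ)/def2-SVP, comes to 21.3 kcal/mol at B3LYP-D3(BJ)/def2-SVP, 20.5 kcal/mol at B3LYP-D3(BJ)/6-31G(d), 18.6 kcal/mol at PBE0-D3(BJ)/def2-SVP, 28.0 kcal/mol at ωB97X-D/def2-TZVP and 25.4 kcal/mol at ωB97M-V/def2-TZVP. Each can be read against the level of the geometries. With B3LYP-D3(BJ)/def2-SVP as the reference, B3LYP-D3(BJ)/6-31G(d)//B3LYP-D3(BJ)/def2-SVP moves the barrier, counted from the separated molecules, by no more than 0.8 kcal/mol, in electronic energy in the gas phase: the two values count as about the same. Next, with B3LYP-D3(BJ)/def2-SVP as the reference, PBE0-D3(BJ)/def2-SVP//B3LYP-D3(BJ)/def2-SVP gives a barrier, counted from the separated molecules, that is 2.7 kcal/mol lower, in electronic energy in the gas phase. Then, with B3LYP-D3(BJ)/def2-SVP as the reference, ωB97X-D/def2-TZVP//B3LYP-D3(BJ)/def2-SVP gives a barrier, counted from the separated molecules, that is 6.7 kcal/mol higher, in electronic energy in the gas phase.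

Solvent comes in at the end. Going from the gas phase to a conductor-like polarizable continuum model of toluene at B3LYP-D3(BJ)/def2-SVP, in electronic energy, moves the barrier, counted from the separated molecules, by 0.9 kcal/mol: the two values count as about the same. Next, going from the gas phase to the SMD (solvation model based on density) continuum model of toluene at B3LYP-D3(BJ)/def2-SVP, in electronic energy, raises the barrier, counted from the separated molecules, by 1.7 kcal/mol. Then, going from the gas phase to a conductor-like polarizable continuum model of acetonitrile at B3LYP-D3(BJ)/def2-SVP, in electronic energy, raises the barrier, counted from the separated molecules, by 1.6 kcal/mol. Finally, going from the gas phase to the SMD (solvation model based on density) continuum model of acetonitrile at B3LYP-D3(BJ)/def2-SVP, in electronic energy, raises the barrier, counted from the separated molecules, by 1.9 kcal/mol.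

The step has a reaction energy that comes to 0.4 kcal/mol between the minima at the two ends of the path, in electronic energy at B3LYP-D3(BJ)/def2-SVP in the gas phase. The path shows a reaction energy that comes to -3.3 kcal/mol between the minima at the two ends of the path, in electronic energy at ωB97M-V/def2-TZVP//B3LYP-D3(BJ)/def2-SVP in the gas phase.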